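Here is the one thing our forecaster saw, so look at it the same way: `CS(=O)(=O)N1C(=O)/[C:3](=[N:5]\[c:1]2cc[c:4](N3C(=O)c4ccc(Cl)cc4C3=O)[c:2](C)[cH:10]2)c2cc(OC(F)(F)F)ccc21.[CH3:7]>>CS(=O)(=O)N1C(=O)/[C:3](=[N:5]\[C:1]2C=C[C:4](N3C(=O)c4ccc(Cl)cc4C3=O)=[C:2](C)[C@H:10]2[CH3:7])c2cc(OC(F)(F)F)ccc21`. What came to mind at once? The forecaster thought that the ring would give up its aromatic character at C10.

You can read the rest off the drawing. C10 is the ring carbon with one hydrogen, between C1, which carries N5, and C2, which carries a methyl group. N5 is joined by a double bond to C3, and C3 sits in a five-membered ring next to a carbonyl carbon. C4 carries the nitrogen of another five-membered ring, one with two carbonyl groups. One bond forms, C10-C7, and C7 is the carbon of the methyl radical.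

The reaction is an addition of a small carbon radical to a carbon of a six-membered aromatic ring.

What should you make of the energy? The forecaster expected a clearly exothermic step with a real barrier, because aromatic stabilisation would have to begin to go at the transition state. How high should that barrier be? The forecaster reasoned that addition to plain benzene was the yardstick and that this structure should bring the barrier somewhat below it. The forecaster reasoned that the unpaired electron could spread from C1 into the N5-C3 unit and on toward the carbonyl system, and that some of this gain should be felt at the transition state. The forecaster judged the methyl radical mildly nucleophilic and the ring electron poor, so it expected polar effects to help a little. It expected modest hindrance at C10 from the C2 methyl group and the imine-bearing C1. The forecaster thought that this penalty should be small. And the new bond? The forecaster concluded that an exothermic addition should have an early transition state with a long C10-C7 bond.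

Now for the calculation. The source of geometries and energies is the neural network potential OrbMol v2. The zero is the separated molecules, the scale gas-phase electronic energy, where nothing else is named.

The step as a whole comes out with a reaction energy of -29.5 kcal/mol, between the separate, relaxed molecules of the two sides. How high is the climb? The calculation arrives at a 5.2 kcal/mol barrier. The blind forecast of 6.5 kcal/mol for the barrier was 1.3 kcal/mol too high. Only one starting conformer was followed.

Turn next to the geometry, and begin with the two ring bonds on either side of C10. The calculation has C10-C1 at 1.39 Å at the reactant end of the path and C2-C10 at 1.39 Å at the reactant end of the path. Then come C10-C1 at 1.41 Å at the transition state and C2-C10 at 1.41 Å at the transition state. Then you read C10-C1 at 1.51 Å at the product end of the path and C2-C10 at 1.50 Å at the product end of the path.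

What about the two bonds on either side of N5? The computed structures have C1-N5 at 1.42 Å at the reactant end of the path and N5-C3 at 1.26 Å at the reactant end of the path. Then come C1-N5 at 1.40 Å at the transition state and N5-C3 at 1.27 Å at the transition state. Then you have C1-N5 at 1.29 Å at the product end of the path and N5-C3 at 1.34 Å at the product end of the path.

Where does that leave the new bond? You get C10-C7 at 1.55 Å at the product end of the path. The number to watch is C10-C7 at 2.25 Å at the transition state. The forecast of 2.30 Å for C10-C7 was 0.05 Å too long. The potential's training target was ωB97M-V/def2-TZVPD, which it reproduces approximately. A fit to DFT on like steps raised the energy of the separated reactants by four tenths of a kcal/mol.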